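`Clc1cs[c:1]([N:2]=[N+:5]=[N-:3])[n:9]1`

What sits on the reacting atoms? C1 belongs to a five-membered ring and stands between the ring sulfur and the ring nitrogen N9. It carries the azide chain N2, N5, N3, attached through N2, and N3 is the free end of that chain. N9 is bonded on its other side to the ring carbon that bears the chlorine. The step as drawn is `Clc1cs[c:1]([N:2]=[N+:5]=[N-:3])[n:9]1>>Clc1cs[c:1]2[n:2][n:5][n:3][n:9]12`. As drawn, from left to right, this step is an azide-tetrazole ring closure. What do the two sides show? On the left N3 and N9 share no bond; on the right the new bond N9-N3 closes a new five-membered ring of C1, N2, N5, N3 and N9, and this ring shares C1-N9 with the sulfur ring. The chlorine keeps its carbon.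

Three things have to be known here. How high does the saddle point stand above the reactant? What energy separates the two sides? And how much of each figure belongs to the level that produced it? The structures carry no figure, and a figure needs a geometry. The saddle point and the minima on both sides were optimised at B3LYP-D3(BJ)/def2-SVP, and every other level is a single point on those geometries.

What follows is electronic energy at B3LYP-D3(BJ)/def2-SVP in the gas phase wherever nothing else is named, with each barrier counted from the reactant at its lowest located minimum. For the saddle point the calculation finds a barrier of 26.2 kcal/mol in electronic energy above the reactant at its lowest located minimum at B3LYP-D3(BJ)/def2-SVP in the gas phase. Between the two sides it has a reaction energy in electronic energy between the separate, relaxed molecules of the two sides at B3LYP-D3(BJ)/def2-SVP in the gas phase that comes to 10.2 kcal/mol.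

Can these two figures be quoted with no level attached? The test is to keep the structures and change the level. The first single point brings a barrier of 23.6 kcal/mol in electronic energy above the reactant at its lowest located minimum at B3LYP/6-31G(d)//B3LYP-D3(BJ)/def2-SVP in the gas phase. It also brings a reaction energy in electronic energy between the separate, relaxed molecules of the two sides at B3LYP/6-31G(d)//B3LYP-D3(BJ)/def2-SVP in the gas phase that comes to 8.1 kcal/mol. How far has the barrier moved from the starting figure? In electronic energy in the gas phase, the change from B3LYP-D3(BJ)/def2-SVP to B3LYP/6-31G(d)//B3LYP-D3(BJ)/def2-SVP lowers the barrier, counted from the reactant at its lowest located minimum, by 2.5 kcal/mol.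

The next level keeps that basis set and adds a correction term to its name. What does the sceptic have to write down now? The saddle point carries a barrier of 22.9 kcal/mol in electronic energy above the reactant at its lowest located minimum at B3LYP-D3(BJ)/6-31G(d)//B3LYP-D3(BJ)/def2-SVP in the gas phase. The two sides stand apart by a reaction energy in electronic energy between the separate, relaxed molecules of the two sides at B3LYP-D3(BJ)/6-31G(d)//B3LYP-D3(BJ)/def2-SVP in the gas phase that comes to 6.8 kcal/mol. And the distance from the starting figure? In electronic energy in the gas phase, the change from B3LYP-D3(BJ)/def2-SVP to B3LYP-D3(BJ)/6-31G(d)//B3LYP-D3(BJ)/def2-SVP lowers the barrier, counted from the reactant at its lowest located minimum, by 3.3 kcal/mol.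

A further level remains, and in its name both the functional and the basis set are new. The calculation there has a barrier of 27.9 kcal/mol in electronic energy above the reactant at its lowest located minimum at M06-2X/def2-TZVP//B3LYP-D3(BJ)/def2-SVP in the gas phase. For the two sides it has a reaction energy in electronic energy between the separate, relaxed molecules of the two sides at M06-2X/def2-TZVP//B3LYP-D3(BJ)/def2-SVP in the gas phase that comes to 6.5 kcal/mol. One figure is still open, the distance from where this count began. In electronic energy in the gas phase, the change from B3LYP-D3(BJ)/def2-SVP to M06-2X/def2-TZVP//B3LYP-D3(BJ)/def2-SVP raises the barrier, counted from the reactant at its lowest located minimum, by 1.7 kcal/mol.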